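`C/[N+:6]([CH2-:4])=[CH:8]\C#N.C[CH:7]=[CH2:2]>>C[N:6]1[CH2:4][C@@H:7](C)[CH2:2][C@@H:8]1C#N`

`C/[N+:6]([CH2-:4])=[CH:8]\C#N.CC(=O)O[CH:7]=[CH2:2]>>CC(=O)O[C@@H:7]1[CH2:4][N:6](C)[C@@H:8](C#N)[CH2:2]1`

Taken from left to right as drawn, each of the two reactions is a 1,3-dipolar cycloaddition of an azomethine ylide to an alkene.

One change separates the two: the group on C7 is methyl in the methyl member and acetoxy in the acetoxy member, where it is bonded to C7 through its ester oxygen. The left-hand side of each member has two molecules. One is the azomethine ylide: N6 carries a formal plus charge and a double bond to C8, C4 is a methylene end with a formal minus charge, and C8 bears the cyano group. The other is the alkene, with the double bond C2-C7, C2 as its methylene end and C7 as its substituted end. The right-hand side has one molecule, a five-membered ring holding one nitrogen. In ring order its atoms are N6, C4, C7, C2, C8. New on the right are C8-C2 and C4-C7: two bonds form, and they close the ring. No bond is lost outright: C2-C7 drops to a single bond, the double bond from N6 to C8 is a single bond on the right, and the formal charges are gone. The changed group sits directly on C7, an atom whose bonds change, on both sides: on the substituted alkene end at the left, and on the ring carbon bonded to C4 and C2 at the right.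

Right-hand side less left-hand side, taken between the separate, relaxed molecules of the two sides: that is either member's reaction energy; lower means more negative or less positive, and a lower member is named only where the two differ by more than 1.0 kcal/mol; the structures of reactants and products were optimised once, in the gas phase, and both media use them; the reaction energies compared are electronic ones, from the single level B3LYP-D3(BJ)/def2-SVP.

The reaction energies in the gas phase are -56.7 kcal/mol (the methyl member) and -57.6 kcal/mol (the acetoxy member): a difference of 0.9 kcal/mol, too close to call.

Taken in a conductor-like polarizable continuum model of toluene, the reaction energy is -54.3 kcal/mol in the methyl member's case and -55.5 kcal/mol in the acetoxy member's: a difference of 1.2 kcal/mol, and the acetoxy member lies lower.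

The acetoxy member's reaction energy less the methyl member's equals the energy of an exchange on paper, in which the acetoxy member's reaction runs forwards and the methyl member's backwards.

From the gas phase to the conductor-like model of toluene, +2.4 kcal/mol is the shift of the methyl member's reaction energy and +2.1 kcal/mol that of the acetoxy member's; that takes the difference from -0.9 kcal/mol to -1.2 kcal/mol: a change of 0.3 kcal/mol.

In this class, where 381 pairs of 354 reactions are counted, signs aside, the median is 2.3 kcal/mol for a reaction energy's shift and 0.3 kcal/mol for a difference's change, and 0.5 kcal/mol bounds the change in eight pairs out of ten; of 298 pairs with a lower member in the gas phase, that member is still the lower in the conductor-like model of toluene in 288, the other one in none, and the call is too close in 10; the pairs counted for the class include this pair.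

If a further pair from the class is to be judged, the difference in the gas phase is kept as the estimate in the conductor-like model of toluene, with 0.5 kcal/mol either way covering eight cases out of ten; of the 298 ranked pairs the ranking survives in 288; one reaction energy alone shifts by 2.3 kcal/mol in the median, at least double the 0.3 kcal/mol of a difference; the accuracy of the continuum model is not what these counts test.

For this pair the rule is off by 0.3 kcal/mol, a miss within the 0.5 kcal/mol that covers eight pairs in ten; the call is too close in the gas phase; in the conductor-like model of toluene the lower reaction energy belongs to the acetoxy member.

How often such an estimate holds was counted on some computed cases of the class; for further cases it may hold less often.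

On the same geometries the more reliable ωB97M-V/def2-TZVP gives gas-phase reaction energies of -64.1 kcal/mol for the methyl member and -66.2 kcal/mol for the acetoxy member. By those values the acetoxy member has the lower reaction energy.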